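On the board we have `n1c[n:2]cc2c1nc(N)c(-c1cccc(C)c1C)c2.[CH3:1][Br:5]>>Cc1c(C)c(-c2c(N)nc3c(c[n+:2]([CH3:1])cn3)c2)ccc1.[Br-:5]`.

The forecaster pictured the lone pair of N2 attacking C1 from the back and bromide leaving. The forecaster reasoned that two neutral molecules turning into a cation and an anion would leave the transition state carrying that separation of charge unaided. The forecaster expected a late transition state, with C1-Br5 greatly stretched from its usual length and N2-C1 well short of complete.

Then came the nucleophile. The forecaster judged that the second ring nitrogen and the fused pyridine ring would make N2 a weaker nucleophile than a simple pyridine nitrogen. The amino group should push electron density through the fused system. The forecaster thought that the large polarisable framework would help to spread the developing positive charge. The forecaster concluded that these effects would roughly offset each other, leaving behaviour close to that of an ordinary azine. The forecaster assumed that the barrier would be an electronic barrier plus the free-energy cost of bringing two molecules together at one atmosphere.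

Now we turn to the calculation, and we read the drawing once more.

In kind, the step is an SN2 attack on an alkyl halide by a pyridine-type nitrogen.

In the reactants C1 is bonded to Br5 and N2 is a ring nitrogen with two ring neighbours. In the product C1 is bonded to N2, which bears a formal positive charge, and Br5 is a bromide anion. N2-C1 forms and C1-Br5 breaks.

How high is this step? Barriers count from the separate molecules, as gas-phase free energy (low modes after Grimme, 298 K, 1 atm), except where stated. Behind energies and structures stands OrbMol v2 (a neural network potential). The computation yields a 39.5 kcal/mol barrier. The blind guess of 32.0 kcal/mol for the barrier lay 7.5 kcal/mol too low. One initial conformer underlies the barrier.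

Next we look at the geometry. GFN2-xTB gave both the charges and the Wiberg bond orders.

We take C1-Br5, the bond that breaks. The computed structures set a C1-Br5 distance of 1.94 Å at the path's reactant end beside C1-Br5 measuring 2.49 Å in the transition state. The forecast of 2.47 Å for C1-Br5 was 0.02 Å too short.

How far have the two bonds changed at the transition state? That structure carries C1-Br5 with a bond order of 0.49 and N2-C1 with a bond order of 0.43.

What of the charge on each reactant? The substrate has given up charge at the saddle point, and the bromomethane has taken up charge at the transition state.

That brings us to N2-C1, the new bond. On the board we write an N2-C1 distance of 1.48 Å at the product end of the path and, next to it, an N2-C1 distance of 1.89 Å in the transition structure. The guess of 1.98 Å for N2-C1 proved 0.09 Å too long. The potential imitates ωB97M-V/def2-TZVPD.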